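Look at these structures with me: `C(c1oc(nn1)-c1c(cccc1)COc1ccc(cc1)Cl)c1[c:3]([Cl:4])nccc1.[n-:8]1cccc1>>c1cc[n:8](c1)-[c:3]1c(Cc2oc(-c3c(COc4ccc(Cl)cc4)cccc3)nn2)cccn1.[Cl-:4]`. What strikes you at a glance? The forecaster reasoned that the pyridine nitrogen beside C3 could take up negative charge as the nucleophile adds, and it concluded that C3 would be the activated position. The change drawn is an attack of an anion at a halogen-bearing aromatic carbon. On the drawing, C3-N8 forms and C3-Cl4 breaks.

How hard should that attack be? You have several things to weigh here. The forecaster judged that a pyridine ring with one ring nitrogen and no nitro-type group would be only moderately electrophilic. It mistook pyrrolide, in fact a good nucleophile, for a poor one, and it thought that this supposed weakness would raise the barrier. A naked anion in the gas phase should pull the other way. The forecaster expected the anion to sit against polarized hydrogens of the substrate before any attack, the acidic methylene hydrogens among them. Those contacts would have to be partly given up to reach C3, and that should raise the barrier again. The forecaster concluded with a single figure for the barrier.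

And what should the geometry look like? The forecaster reasoned that a stabilized nucleophile would make the transition state fairly late in the approach of the nitrogen. It expected C3-N8 to be well advanced, though clearly longer than a finished bond. It also expected a clearly stretched C3-Cl4, since chloride should leave as the nucleophile adds.

Now let us open the calculation. Behind geometries and energies stands OrbMol v2, a neural network potential. The measure is gas-phase electronic energy, from the partners' complex.

How large is the barrier, then? The calculation returns a barrier of 15.0 kcal/mol. The blind forecast of 19.0 kcal/mol for the barrier ended up 4.0 kcal/mol too high. For the whole step, you get a -38.3 kcal/mol reaction energy from the first minimum to the last, the products staying together as one complex. Just one starting conformer and arrangement of the partners was followed.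

How far have the two bonds changed at the saddle point? GFN2-xTB yielded the Wiberg bond orders and the charges. There you find C3-N8 with a bond order of 0.40 at the saddle point and C3-Cl4 with a bond order of 0.87.

Next, the lengths, and take the new bond with me. The optimised structures place C3-N8 at 1.97 Å at the transition state, against C3-N8 at 1.42 Å in the path's last minimum. The blind forecast of 1.85 Å for C3-N8 in the transition state was 0.12 Å too short.

And the bond to chlorine? Here you read C3-Cl4 at 1.75 Å at the path's start, against C3-Cl4 at 1.81 Å at the saddle point. The guess of 2.05 Å for C3-Cl4 came out 0.24 Å too long. The potential stands in for ωB97M-V with def2-TZVPD. To match DFT on like steps, the energy of the saddle point was lowered by three tenths of a kcal/mol.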